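Which bonds have to be made and broken in `C/[N+:9]([CH2-:2])=[CH:4]/C#N.CN(C)C(=O)[CH:5]=[CH2:3]>>CN(C)C(=O)[C@H:5]1[C@@H:4](C#N)[N:9](C)[CH2:2][CH2:3]1`? C4-C5 and C2-C3 have to be made, and no atom leaves its partner. The step drawn here, read from left to right, is a 1,3-dipolar cycloaddition of an azomethine ylide to an alkene.

The ylide `C/[N+:9]([CH2-:2])=[CH:4]/C#N` carries a positive formal charge on N9 and a negative one on C2, a methylene end bonded to N9. N9 also bears a methyl group and is double-bonded to C4, a carbon with one hydrogen and a cyano group. The alkene `CN(C)C(=O)[CH:5]=[CH2:3]` is the dimethylamide of acrylic acid. Its double bond joins C5, which holds one hydrogen and the dimethylamide group, to C3, a methylene end. The product side has one molecule, `CN(C)C(=O)[C@H:5]1[C@@H:4](C#N)[N:9](C)[CH2:2][CH2:3]1`, with a five-membered ring of N9, C4, C5, C3 and C2. C4-C5 joins the carbon bearing the cyano group to the carbon bearing the dimethylamide group, and C2-C3 joins the two methylene ends. C5-C3 drops to a single bond. N9 ends with three single bonds, to C2, to C4 and to its methyl group, and bears no formal charge. C4 and C5 are stereocentres as drawn.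

Electronic energies in the gas phase are used throughout; one set of geometries, optimised at B3LYP-D3(BJ)/def2-SVP, serves both levels; a reaction energy is the difference between the separate, relaxed molecules of the two sides. From B3LYP-D3(BJ)/def2-SVP to B3LYP-D3(BJ)/def2-TZVP this step's reaction energy goes from -56.4 kcal/mol to -48.8 kcal/mol, a shift of +7.6 kcal/mol. Among the 449 steps counted for this class, the same change of level shifts the reaction energy by +6.7 kcal/mol in the median, by +5.9 kcal/mol to +8.0 kcal/mol in eight of ten; this step is among those counted and lies inside that span. Given a further step of the class, the reaction energy at B3LYP-D3(BJ)/def2-TZVP is estimated as the one at B3LYP-D3(BJ)/def2-SVP plus 6.7 kcal/mol, allowing 1.3 kcal/mol, that span's farthest reach from its median; what the margin covers is the shift's spread among the counted steps, not the error of either level. Applied to this step, the rule turns -56.4 kcal/mol into -49.7 kcal/mol (plus 6.7 kcal/mol), against -48.8 kcal/mol at B3LYP-D3(BJ)/def2-TZVP, 0.9 kcal/mol away, inside the margin. B3LYP-D3(BJ)/def2-TZVP puts this step's reaction energy too high: on the same geometries ωB97M-V/def2-TZVP gives -62.4 kcal/mol.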